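The bonds to make and break are read from the labels of `C=C/[CH:5]=[CH:6]\[CH:8]=[CH:2]/[CH2:4]F>>C=C[CH2:5]/[CH:6]=[CH:8]\[CH:2]=[CH:4]\F`: H4-C5 has to be made and H4-C4 has to be broken. As drawn, from left to right, this step is a [1,5]-sigmatropic hydrogen shift. The reactant is an open chain of seven carbons with three conjugated double bonds: C5-C6, C2-C8 and a vinyl group attached to C5. One end of the chain is C4, a saturated carbon that bears a fluorine, H4 and a second hydrogen, with C2 as its carbon neighbour. C5 bears one hydrogen of its own and the vinyl group, and its double bond runs to C6. Between the two reacting carbons lie C2, C8 and C6, and the C5-C6 and C2-C8 double bonds are both drawn cis. The fluorine stands on the carbon that gives up H4; the carbon that receives H4 has only hydrogen and carbon neighbours. Four carbon-carbon bonds change along with the two bonds to H4. C4-C2 rises to a double bond and C8-C6 rises to a double bond, while C2-C8 drops to a single bond and C6-C5 drops to a single bond. The double bond of the vinyl group is the same on both sides of the arrow. In the product, C5 is a methylene carbon bearing the former H4 and its own hydrogen, between the vinyl group and C6. The new double bonds are C6-C8, drawn cis, and C2-C4, where C4 now bears the fluorine and one hydrogen, with the fluorine trans to C8. Electronic energies in the gas phase, barriers from the reactant at its lowest located minimum; both levels on geometries from B3LYP-D3(BJ)/def2-SVP. The barrier of this step: 39.4 kcal/mol at M06-2X/def2-TZVP; 38.7 kcal/mol at ωB97M-V/def2-TZVP; the move, -0.7 kcal/mol. For that change the class's median is +0.2 kcal/mol over 502 steps computed alike; eight of ten lie between -0.4 kcal/mol and +1.0 kcal/mol; this step lies under the lower end of that span. The class's median move, +0.2 kcal/mol, is small: what counts on a next step of this class computed alike is the allowance: the barrier at M06-2X/def2-TZVP with the median added came within 0.8 kcal/mol of the barrier at ωB97M-V/def2-TZVP in eight of ten or more of these steps. On this step itself 39.4 kcal/mol with the median added gives 39.6 kcal/mol, 0.9 kcal/mol from the 38.7 kcal/mol at ωB97M-V/def2-TZVP: outside that allowance.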